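I start with what is drawn: `C[O:6][CH2:9][C:4](C)(N)[O:1]O`. C4 carries four things: a methyl group, an amino group, the hydroperoxy oxygen O1, and the methylene carbon C9. C9 in turn carries the methoxy oxygen O6. The product is `C[O:6][C:4](C)(N)[CH2:9][O:1]O`. There the two oxygens have changed places. O6 now sits on C4, and O1 with its hydroxyl end sits on C9.

I list the bonds. C4-O1 breaks. C9-O6 breaks. C4-O6 forms. C9-O1 forms. The reacting atoms are C4, C9, O1 and O6, and at the transition state they make a ring of four atoms. The carbon-carbon link between C4 and C9 stays as drawn.

What would one expect from this alone? The forecaster reasoned that two carbon-oxygen bonds must be weakened at once, so the barrier should be costly. The forecaster thought that the amino nitrogen could feed its lone pair toward C4, so that departure of O1 from C4 should be the cheapest opening move. It reasoned that O6 would then lean across and bridge both carbons, so that C4-O6 should change before C9-O1. The forecaster pictured a path in two stages under one energy maximum, with detachment and bridging expected to come ahead of completion at C9. The forecaster concluded that the saddle point should come late, since the stretching at C4 and the bridging would already have gone on by then.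

Now I walk the path. I need my terms fixed. For the bonds, by bond order is meant the Wiberg bond order in the IAO basis. For the energies, unless something else is named, an energy here is an electronic energy at B3LYP-D3(BJ)/def2-SVP in the gas phase, and a barrier is counted from the minimum at the reactant end of the path.

Where is the top? In the calculation, the transition state comes at 54% of the stretch of the path in which the bonds change. I look at all four contacts of the ring there: at 54% of the stretch of the path in which the bonds change the electronic energy at B3LYP-D3(BJ)/def2-SVP in the gas phase is 62.9 kcal/mol above the minimum at the reactant end of the path, with C4-O6 at 2.14 Å (bond order 0.18), C9-O1 at 1.90 Å (0.41), C4-O1 at 2.30 Å (0.11), C9-O6 at 1.84 Å (0.45). For the climb itself the path shows a barrier in electronic energy above the minimum at the reactant end of the path at B3LYP-D3(BJ)/def2-SVP in the gas phase that comes to 62.9 kcal/mol. A single-point energy on the same geometry yields a barrier in electronic energy above the minimum at the reactant end of the path at ωB97M-V/def2-TZVP//B3LYP-D3(BJ)/def2-SVP in the gas phase that comes to 67.4 kcal/mol. On the height, the blind forecast of 46.0 kcal/mol for the barrier in electronic energy above the minimum at the reactant end of the path at B3LYP-D3(BJ)/def2-SVP in the gas phase lies 16.9 kcal/mol under the calculated value. As to where the saddle point sits, the blind forecast that the transition state would be late does not hold: judged by how far the bond changes have come, the transition state is central.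

Next question: do the bonds at C4 change one after the other? I take the pair on the carbon that bears the amino group. The computed path says that along the path C4-O1 changes before C4-O6. I check O1 as well, the oxygen that travels from one carbon to the other: along the path C9-O1 lags behind C4-O1. Then the two new bonds. The blind forecast that C4-O6 would change before C9-O1 along the path is one that the numbers lean against: they put C9-O1 ahead, though not by enough on every measure for a firm call. Regarding the number of stages, the forecast that the path would run in two stages does not hold: the path has a single stage.

One more look, at the product end. What I want to see is where O6 stands relative to C4, and whether O1 has settled on C9. The optimised path has this: at 99% of the stretch of the path in which the bonds change the electronic energy at B3LYP-D3(BJ)/def2-SVP in the gas phase is 19.9 kcal/mol above the minimum at the reactant end of the path, with C4-O6 at 1.66 Å (bond order 0.71), C9-O1 at 1.41 Å (0.95), C4-O1 at 2.48 Å (0.03), C9-O6 at 2.31 Å (0.03).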